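Notes to self on the fragmentation of `C[C@@H:6]1[C:2](=O)O[CH2:5][C:7]1=O`. The reactant is a five-membered ring. Going round it: C6 carries a methyl group and a hydrogen, C2 is the carbonyl carbon of the ester group, then comes the ring oxygen, then the methylene C5, then the ketone carbon C7, which is joined back to C6. So C6 sits between two carbonyl carbons, and C5 sits between the ring oxygen and the ketone.

The products are `C[CH:6]=[C:7]=O` and `O=[C:2]1O[CH2:5]1`. Reading the two sides against each other: C6-C2 breaks, C5-C7 breaks, and C5-C2 forms. C6-C7 rises to a double bond, which gives the methyl-substituted ketene. C2, C5 and the ring oxygen end up as a three-membered lactone. The reacting atoms C2, C5, C7 and C6 make a ring of four atoms at the transition state. In effect the methylene moves from the ketone carbon onto the ester carbon while the ring is opened on the other side.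

What would one say from the structures alone? The forecaster judged both products to be very high in energy and the reactant to be an ordinary stable lactone. It reasoned that the step would therefore be strongly uphill, so that the transition state should resemble the products and come late. The forecaster expected a very large barrier, since a strong carbon-carbon bond in a stable ring would have to be cut and a much less comfortable ring built. On the sequence, the forecaster reasoned that C6-C2 should stretch first, because the methyl group and the neighbouring ketone would stabilise whatever character develops at C6. It thought that loosening this bond would make C2 able to accept the migrating C5. Only then was C5 expected to swing from C7 to C2. The forecaster concluded that the path would run in two stages, cleavage and then migration.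

Now the path itself. Conventions for these notes: what follows is electronic energy at B3LYP-D3(BJ)/def2-SVP in the gas phase wherever nothing else is named, with each barrier counted from the minimum at the reactant end of the path, and bond orders are Wiberg bond orders in the IAO basis.

Start near the reactant end and look at all three changing bonds: at 25% of the stretch of the path in which the bonds change the electronic energy at B3LYP-D3(BJ)/def2-SVP in the gas phase is 63.4 kcal/mol above the minimum at the reactant end of the path, with C5-C2 at 2.01 Å (bond order 0.07), C6-C2 at 1.55 Å (0.88), C5-C7 at 2.07 Å (0.67).

Next thing to check is where the top of the path lies. The transition state comes at 63% of the stretch of the path in which the bonds change. The position of the saddle point: the blind forecast that the transition state would be late holds: judged by how far the bond changes have come, the transition state is late.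

How high is it? The path tops out with a 98.6 kcal/mol barrier in electronic energy above the minimum at the reactant end of the path at B3LYP-D3(BJ)/def2-SVP in the gas phase. A single point on the same geometry yields a 98.1 kcal/mol barrier in electronic energy above the minimum at the reactant end of the path at ωB97M-V/def2-TZVP//B3LYP-D3(BJ)/def2-SVP in the gas phase. The blind forecast of 70.0 kcal/mol for the barrier in electronic energy above the minimum at the reactant end of the path at B3LYP-D3(BJ)/def2-SVP in the gas phase was 28.6 kcal/mol too low.

Which of the bonds moves when? For the ring-opening bond against the ketone-side bond, along the path C6-C2 lags behind C5-C7. As for the ring-opening bond against the new one, the blind forecast that C6-C2 would change before C5-C2 along the path does not hold: along the path C6-C2 lags behind C5-C2. At the saddle point itself, C5-C2 is further along than C6-C2 at the transition state.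

On the number of stages, the blind forecast that the path would run in two stages does not hold: along the path the bonds change in one stage.

Last, the product end, to see what is left of the old ring and how the three-membered ring stands: at 97% of the stretch of the path in which the bonds change the electronic energy at B3LYP-D3(BJ)/def2-SVP in the gas phase is 77.7 kcal/mol above the minimum at the reactant end of the path, with C5-C2 at 1.46 Å (bond order 0.93), C6-C2 at 2.23 Å (0.15), C5-C7 at 2.79 Å (0.00).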